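Bonds to make and break in `C/[C:8](=[C:6](\N)[C-:7](C)C)[NH+:2]=[CH2:1]>>C[C:8]1=[C:6](N)[C:7](C)(C)[CH2:1][NH:2]1`: C7-C1 forms, C1-N2 drops to a single bond, and no bond breaks. Reading the drawing atom by atom: C7 carries two methyl groups and a formal negative charge, and it is attached to C6. C6 also carries the amino group and is double-bonded to C8. C8 holds a methyl group and N2, and N2 has the formal positive charge and a double bond to the methylene end, C1. Joining C7 to C1 closes a five-membered ring through C7, C6, C8, N2 and C1. Both formal charges are gone in the drawn product, N2 keeps its hydrogen, and C7 ends up with four carbon neighbours.

The saddle point and the minima on both sides were optimised at B3LYP-D3(BJ)/def2-SVP in gas phase, and those structures are used for everything below. Each other level here is a single point on them. Open questions for later me: how high is the barrier to this ring closure, how much does the number depend on the level it is quoted at, and which way does each other level shift it? And what happens to the reaction energy from level to level?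

Convention for these notes: energies are given in electronic energy at B3LYP-D3(BJ)/def2-SVP in the gas phase, unless something else is named, and a barrier is counted from the minimum at the reactant end of the path.

Shifts come first, starting with the level that keeps the basis set of the geometry's own level. Set against B3LYP-D3(BJ)/def2-SVP, B3LYP/def2-SVP//B3LYP-D3(BJ)/def2-SVP moves the barrier, counted from the minimum at the reactant end of the path, by 0.4 kcal/mol, which counts as about the same, both in electronic energy in the gas phase. Next up is a level with another basis set. Set against B3LYP-D3(BJ)/def2-SVP, M06-2X/def2-TZVP//B3LYP-D3(BJ)/def2-SVP raises the barrier, counted from the minimum at the reactant end of the path, by 1.4 kcal/mol, both in electronic energy in the gas phase. Then comes one more level on that same basis set. Set against B3LYP-D3(BJ)/def2-SVP, ωB97M-V/def2-TZVP//B3LYP-D3(BJ)/def2-SVP moves the barrier, counted from the minimum at the reactant end of the path, by 0.2 kcal/mol, which counts as about the same, both in electronic energy in the gas phase.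

Now the barriers themselves, with the geometry's own level at the head of the list. Keeping the structures of the saddle point and of the minima on both sides as B3LYP-D3(BJ)/def2-SVP gave them, the barrier in electronic energy above the minimum at the reactant end of the path in the gas phase is 12.2 kcal/mol at B3LYP-D3(BJ)/def2-SVP, 12.5 kcal/mol at B3LYP/def2-SVP, 13.6 kcal/mol at M06-2X/def2-TZVP and 12.0 kcal/mol at ωB97M-V/def2-TZVP.

How far apart do the two ends of the path lie? The calculation finds a reaction energy of -38.4 kcal/mol in electronic energy between the minima at the two ends of the path at B3LYP-D3(BJ)/def2-SVP in the gas phase. Next in the same order stands a reaction energy of -37.9 kcal/mol in electronic energy between the minima at the two ends of the path at B3LYP/def2-SVP//B3LYP-D3(BJ)/def2-SVP in the gas phase. Then comes a reaction energy of -44.0 kcal/mol in electronic energy between the minima at the two ends of the path at M06-2X/def2-TZVP//B3LYP-D3(BJ)/def2-SVP in the gas phase. The list closes with a reaction energy of -47.8 kcal/mol in electronic energy between the minima at the two ends of the path at ωB97M-V/def2-TZVP//B3LYP-D3(BJ)/def2-SVP in the gas phase.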